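`c1ccc([N-:9][N+:3]#[CH:2])cc1.C[C:5]#[CH:8]>>C[c:5]1[n:9](-c2ccccc2)[n:3][cH:2][cH:8]1`

`c1ccc([N-:9][N+:3]#[CH:2])cc1.CCO[C:5]#[CH:8]>>CCO[c:5]1[n:9](-c2ccccc2)[n:3][cH:2][cH:8]1`

Read from left to right, both reactions drawn here are of one class: each is a 1,3-dipolar cycloaddition of a nitrile imine to an alkyne.

One change between the two drawings: the group on C5 of the alkyne, a methyl group in the methyl member and an ethoxy group, bound through its oxygen, in the ethoxy member. The dipole is the same molecule in both. Reading along its chain: C2 carries one hydrogen and is triple-bonded to N3, which has the formal plus charge; N3 is singly bonded to N9, which has the formal minus charge and carries the phenyl ring. The partner is a terminal alkyne, propyne in the methyl member and an alkynyl ether in the ethoxy member, with the triple bond C8-C5 and one hydrogen on C8. Same bond changes for both reactions: C2-C8 forms and N9-C5 forms, and no bond is drawn as breaking. The triple bonds C2-N3 and C8-C5 end up as bonds of the new ring. Note for later: C5 gains a bond, so the changed group sits directly on a reacting atom. Products: a five-membered pyrazole ring of N9, N3, C2, C8 and C5, with phenyl on N9, and with methyl on C5 for the methyl member, ethoxy on C5 for the ethoxy member.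

The kind of energy and the medium stay the same throughout: electronic energy, in the gas phase; a gap is called only where it is larger than 1.0 kcal/mol; each structure is the one optimised at B3LYP-D3(BJ)/def2-SVP, whatever the level of its energy; either member's barrier starts from the separated molecules. The methyl member comes to a barrier of 10.9 kcal/mol at B3LYP/def2-SVP, the ethoxy member to one of 12.7 kcal/mol; the gap is 1.8 kcal/mol, and the lower barrier is the methyl member's. At B3LYP-D3(BJ)/def2-SVP the calculation gives 5.0 kcal/mol for the methyl member and 4.4 kcal/mol for the ethoxy member, a gap of 0.6 kcal/mol: too close to call. The barriers move by -5.9 kcal/mol for the methyl member and by -8.3 kcal/mol for the ethoxy member between B3LYP/def2-SVP and B3LYP-D3(BJ)/def2-SVP; taken as the ethoxy member's barrier less the methyl member's, the gap is +1.8 kcal/mol at B3LYP/def2-SVP and -0.6 kcal/mol at B3LYP-D3(BJ)/def2-SVP, a move of 2.4 kcal/mol. Taking the counted pairs of the class together, 59 pairs of 82 reactions, barriers move by 6.1 kcal/mol in the median, gaps by 0.6 kcal/mol, each taken without its sign; in eight of ten pairs the gap moves by 1.0 kcal/mol at most; among the 30 pairs with a called gap at B3LYP/def2-SVP the order is the same at B3LYP-D3(BJ)/def2-SVP for 21, the other way round for none and too close to call for 9; this pair is among those counted. For a further pair of this class, carry the gap over from B3LYP/def2-SVP to B3LYP-D3(BJ)/def2-SVP unchanged and allow 1.0 kcal/mol, which covers eight cases of ten; the barriers themselves move at least twice as far: 6.1 kcal/mol in the median against 0.6 kcal/mol; the 1.0 kcal/mol comes from the spread of the gaps' moves and says nothing of the error of either level. This pair's gap moves by 2.4 kcal/mol, beyond the allowance of 1.0 kcal/mol; the pair's order, called at B3LYP/def2-SVP, comes too close to call at B3LYP-D3(BJ)/def2-SVP.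

How often such an estimate holds was counted on some computed cases of the class; for further cases it may hold less often.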